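Start with the groups that sit at the reacting atoms, as drawn: `Fc1c(F)c(F)c([C:1](=[O:6])[N-:9][N+:3]#[C:7]c2ccccc2)c(F)c1F>>Fc1c(F)c(F)c(-[c:1]2[o:6][c:7](-c3ccccc3)[n:3][n:9]2)c(F)c1F`.

The step drawn here, read from left to right, is a ring closure of an N-acyl nitrile imine to a 1,3,4-oxadiazole.

Look at the left-hand side. What do you find at C7? A phenyl ring, and a triple bond from C7 to N3. N3 carries a formal positive charge, and N9, right beside it, carries a formal negative charge. What sits at the other end of the molecule? C1, which bears a pentafluorophenyl ring and holds O6 in a carbonyl double bond. The reactant is an open chain running from O6 through C1, N9 and N3 to C7, with one of the two rings on each of its carbons.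

Now the right-hand side. It is a single molecule with no formal charges, built on a five-membered ring of one oxygen, two nitrogens and two carbons. Which bond is new there? C7-O6 forms, and this bond closes the ring. Which bond is gone? None is. What differs is how the other bonds of the ring are drawn. Write the product with alternating single and double bonds, and you can read it off: C1-O6 drops to a single bond, N9-C1 rises to a double bond, and C7-N3 passes from a triple bond to a double bond.

For both reaction energies the reactant side's energy is taken off the product side's: a difference between the reactant and the product, each at its lowest located minimum; a single level serves throughout, B3LYP-D3(BJ)/def2-SVP in the gas phase, for geometries and harmonic frequencies too; in this class one molecule becomes another. This step has an electronic reaction energy of -31.6 kcal/mol; with zero-point energy it stands at -30.1 kcal/mol: a correction of +1.5 kcal/mol. The correction is a change in zero-point energy, the energy that every vibration keeps even at absolute zero: as many molecules leave as entered, and what changes is how stiff the vibrations are. Leaving the class aside and counting all 14,077 computed steps in which one molecule becomes another, none larger than 26 non-hydrogen atoms, the corrections centre on a median of 0.0 kcal/mol, with four in five between -0.9 kcal/mol and +1.8 kcal/mol; a step of an unknown class can go by its electronic reaction energy alone, give or take 1.8 kcal/mol. The 134 steps counted for this class have their median correction at +1.6 kcal/mol, and four in five of the corrections lie between +1.5 kcal/mol and +1.9 kcal/mol; this step lies at the lower end of that range. For a further step of the class: add 1.6 kcal/mol to its electronic reaction energy to obtain the one with zero-point energy; margin 0.3 kcal/mol, as far as that range reaches from the median; such a margin covers the correction alone and says nothing of how accurate either reaction energy is. On this step the coarser rule adds nothing: -31.6 kcal/mol against -30.1 kcal/mol computed, 1.5 kcal/mol apart, inside the coarser rule's margin of 1.8 kcal/mol. Worked with the class's median, -31.6 kcal/mol plus 1.6 kcal/mol comes to -30.0 kcal/mol, 0.1 kcal/mol from the computed -30.1 kcal/mol, inside the class's margin of 0.3 kcal/mol; here the class's rule comes nearer. This step's electronic reaction energy is better taken from ωB97M-V/def2-TZVP, which on the same geometries gives -38.7 kcal/mol.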